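The bonds to break and to make in `C=[C:6]1[C-:9](C)[C@H:1](C)[N@H+:3]1N>>C=[C:6](/[C:9](C)=[CH:1]\C)[NH:3]N` are N3-C1, which breaks, and C9-C1, which rises to a double bond. Sorted by what happens to the bonds, this step stands with steps that start from one molecule, from a public data set, recomputed alike, in which likewise a carbon-nitrogen bond breaks and a carbon-carbon single bond becomes a double bond. Membership goes by the changing bonds and by which of them share an atom, not by what else the molecule bears; the largest member has 10 non-hydrogen atoms.

The reactant is a single molecule built on a four-membered ring of N3, C1, C9 and C6. N3 carries the positive charge as drawn, and besides its two ring bonds, to C1 and C6, it bears one hydrogen and an amino group. C1 is a ring carbon with one hydrogen and a methyl group, and both C1 and N3 are drawn as stereocentres. C9 carries the negative charge as drawn and bears a methyl group. C6 stands between N3 and C9 in the ring and bears a methylene group on a double bond outside the ring. The product is a neutral open-chain diene: the ring is gone, C1 now bears its hydrogen and methyl group on a double bond to C9, and N3, attached to C6 as its only carbon, bears one hydrogen and the amino group.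

Counted from the minimum at the reactant end of the path: electronic energies, gas phase, geometries from B3LYP-D3(BJ)/def2-SVP throughout. This step's barrier is 13.1 kcal/mol at B3LYP-D3(BJ)/def2-SVP and 15.2 kcal/mol at ωB97M-V/def2-TZVP: it moves by +2.1 kcal/mol. That move has a median of +2.2 kcal/mol in its class (87 steps computed alike) and runs from +0.6 kcal/mol to +4.3 kcal/mol in eight of ten: this step lies inside that span. The barrier at ωB97M-V/def2-TZVP of a next step computed alike is estimated by its barrier at B3LYP-D3(BJ)/def2-SVP with the class's median added, give or take 2.1 kcal/mol: eight of ten or more of the counted steps lay inside. Taken as it is, this step's barrier at B3LYP-D3(BJ)/def2-SVP misses the one at ωB97M-V/def2-TZVP by 2.1 kcal/mol; the class's median added gives a sum of 15.3 kcal/mol, 0.1 kcal/mol away: within the allowance. This step is itself among the 87 steps counted.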